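Which bonds have to change in `C[Si:5](C)(C)[O:6]/[CH:3]=[CH:4]\[CH:2]=[N:8]\C1CC1>>C[Si:5](C)(C)[N:8](C1CC1)/[CH:2]=[CH:4]\[CH:3]=[O:6]`, and what does its barrier come to?

N8-Si5 has to form and O6-Si5 has to break. The step drawn here, read from left to right, is a 1,5-shift of a silyl group from oxygen to nitrogen.

Let us read the reactant along its chain, starting at silicon. Si5 carries three methyl groups and one oxygen, O6. O6 has two partners, Si5 and C3. C3 bears one hydrogen and is joined by a double bond to C4, which also bears one hydrogen. That double bond is drawn cis: O6 on C3 and C2 on C4 stand on the same side of it. C4 is joined by a single bond to C2, which bears one hydrogen and is joined by a double bond to N8. N8 carries the cyclopropyl group, a three-membered carbon ring attached through one of its carbons. So the reactant is a silyl enol ether with an imine at the other end of its chain, and the five atoms O6, C3, C4, C2 and N8 make up that open chain.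

One bond forms and one breaks at silicon, and the silicon keeps its three methyl groups. The chain between the two ends changes as well. C2-C4 rises to a double bond, and C3-O6 rises to a double bond. N8-C2 drops to a single bond, and C4-C3 drops to a single bond. Each of C2, C3 and C4 keeps its one hydrogen, and the cyclopropyl ring has no bond among those that change.

New in the product is a nitrogen bearing silicon: N8 now holds Si5, the cyclopropyl group and C2. O6 is now the oxygen of an aldehyde at C3, and the new double bond between C2 and C4 is drawn cis.

Both barriers count from the reactant at its lowest located minimum, at B3LYP-D3(BJ)/def2-SVP, with geometries and harmonic frequencies of that level, as an ideal gas at 298.15 K and 1 atm; in this class one molecule passes through the saddle point. Added here are the changes in zero-point energy and thermal enthalpy and the entropy term, which is minus the temperature times the change in entropy. In electronic energy 13.9 kcal/mol, in free energy 18.4 kcal/mol: this reaction's correction comes to +4.5 kcal/mol. By itself the entropy term is +4.6 kcal/mol: on one molecule's way to the saddle point, translation and nearly all rotation stay as they were. Four in five of 46 counted reactions of the class show a correction from +1.7 kcal/mol to +3.6 kcal/mol, median +2.3 kcal/mol; here it lies over that range. Adding 2.3 kcal/mol to the electronic barrier of each of these reactions gave the one in free energy to within 1.3 kcal/mol in at least four cases in five: the margin to keep. 13.9 kcal/mol plus 2.3 kcal/mol makes 16.2 kcal/mol; computed: 18.4 kcal/mol; the gap, 2.2 kcal/mol, lies outside the margin.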